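`C[C:3]1=[C:1](c2ccoc2)[CH2:4]S[CH2:7]1`

I start with the drawing. Sulfur sits in the ring between C4 and C7. C4 is a methylene carbon and carries H4. C7 is a methylene carbon and carries H7. Next to C4 stands C1, which bears a furan ring. Next to C7 stands C3, which bears a methyl group. C1 and C3 share the ring's double bond. I write the reactant down: `C[C:3]1=[C:1](c2ccoc2)[CH2:4]S[CH2:7]1`. The whole step as drawn is `C[C:3]1=[C:1](c2ccoc2)[CH2:4]S[CH2:7]1>>C[c:3]1[c:1](-c2ccoc2)[cH:4]s[cH:7]1.[H][H]`.

Which bonds must change? H4-C4 breaks. C7-H7 breaks. H4-H7 forms. Dihydrogen leaves, and the other product is `Cc1cscc1-c1ccoc1`, a thiophene that still carries the methyl group and the furan ring. I commit to that reading.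

As drawn, from left to right, this step is a loss of dihydrogen from a five-membered ring (a 1,4-elimination across the ring).

From these structures one would expect a single motion. The forecaster pictured one smooth stage through one saddle point, with no intermediate on the way. The forecaster reasoned that two strong carbon-hydrogen bonds would have to break while H4-H7 was only partly formed at the saddle point. The gain from forming the thiophene ring should arrive mainly after that saddle point, which was thought to keep the barrier high. The forecaster reasoned that the carbon-hydrogen bonds would stretch substantially before the two hydrogens came close enough to bond. H4-C4 should therefore break ahead of the formation of H4-H7. The transition state should sit near the middle of the path.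

Now I follow the path. Here the level is B3LYP-D3(BJ)/def2-SVP in the gas phase, energies are told in electronic energy and a barrier is measured from the minimum at the reactant end of the path, save where something else is named. By bond order is meant the Wiberg bond order in the IAO basis, by charge the IAO charge.

Watching H4, H7, C4 and C7, I note that once 6% of the stretch of the path in which the bonds change lies behind, the electronic energy at B3LYP-D3(BJ)/def2-SVP in the gas phase has come to 34.9 kcal/mol above the minimum at the reactant end of the path; H4-H7 measures 1.51 Å (bond order 0.06), H4-C4 measures 1.22 Å (0.86), C7-H7 measures 1.24 Å (0.84).

Where does the transition state lie? The transition state comes at 36% of the stretch of the path in which the bonds change.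

The blind forecast that the transition state would be central holds: early or late is judged here by the bond orders: on average the three forming and breaking bonds have come 49% of their way at the transition state (early under 40%, late over 60%), which makes it central; the place on the way, in per cent of the stretch, is a second measure.

How high is that saddle point? The calculation reports a barrier that comes to 63.3 kcal/mol in electronic energy above the minimum at the reactant end of the path at ωB97M-V/def2-TZVP//B3LYP-D3(BJ)/def2-SVP in the gas phase. Beside it stands a barrier that comes to 59.8 kcal/mol in electronic energy above the minimum at the reactant end of the path at B3LYP-D3(BJ)/def2-SVP in the gas phase. The blind forecast of 48.0 kcal/mol for the barrier in electronic energy above the minimum at the reactant end of the path at B3LYP-D3(BJ)/def2-SVP in the gas phase came out 11.8 kcal/mol too low.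

How do C7-H7 and H4-C4 move along the path? Along the path C7-H7 and H4-C4 change together.

Now the pair H4-C4 and H4-H7: the blind forecast that H4-C4 would change before H4-H7 along the path stays open: the calculation does not settle it.

As for the profile as a whole, the forecast that the path would run in one stage holds: the path has a single stage.

I go back to H4-H7, H4-C4 and C7-H7: once 76% of the stretch of the path in which the bonds change lies behind, the electronic energy at B3LYP-D3(BJ)/def2-SVP in the gas phase has come to 44.4 kcal/mol above the minimum at the reactant end of the path; H4-H7 measures 0.78 Å (bond order 0.87), H4-C4 measures 1.94 Å (0.09), C7-H7 measures 1.96 Å (0.09).

The point at 76% of that stretch is not the path's end: its energy stands 29.5 kcal/mol above the minimum at the product end of the path. The step carries a reaction energy of 14.9 kcal/mol in electronic energy between the minima at the two ends of the path at B3LYP-D3(BJ)/def2-SVP in the gas phase.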